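We begin with the ring of atoms in which the bonds change, and we put the step on the board as drawn: `CO[C:6](=[CH2:5])[O:7][CH2:9][C:1](N1CCCC1)=[CH2:2]>>CO[C:6]([CH2:5][CH2:2][C:1](N1CCCC1)=[CH2:9])=[O:7]`.

Let us walk along the reacting atoms of the reactant. C5 carries a double bond to C6, C6 is joined to O7, O7 to C9, C9 to C1, and C1 carries a double bond to C2. C6 also bears the methoxy group, and C1 bears the nitrogen of a five-membered ring. C5 and C2 stand at the two ends of this chain of six atoms. C5-C2 forms and O7-C9 breaks. On the product side, C6-O7 rises to a double bond, C9-C1 rises to a double bond, C5-C6 drops to a single bond and C1-C2 drops to a single bond. As drawn, from left to right, this step is a Claisen-type [3,3]-sigmatropic rearrangement of an allyl vinyl or allyl aryl ether, sulfide or amine.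

At the saddle point the reacting atoms form a ring of six atoms, chair in shape. That saddle point and the minima on both sides are optimised at B3LYP-D3(BJ)/def2-SVP, and every other level is a single point on those structures. How high is the saddle point, and how far does its number differ from level to level?

We fix one convention on the board: the level is B3LYP-D3(BJ)/def2-SVP in the gas phase, the energies are given in electronic energy and a barrier is counted from the reactant at its lowest located minimum, unless something else is named.

Two of the other levels share the basis set of the geometry's own level, and we take those in turn. In the calculation, going from B3LYP-D3(BJ)/def2-SVP to B3LYP/def2-SVP//B3LYP-D3(BJ)/def2-SVP, in electronic energy in the gas phase, raises the barrier, counted from the reactant at its lowest located minimum, by 1.6 kcal/mol. On the same structures, going from B3LYP-D3(BJ)/def2-SVP to PBE0-D3(BJ)/def2-SVP//B3LYP-D3(BJ)/def2-SVP, in electronic energy in the gas phase, raises the barrier, counted from the reactant at its lowest located minimum, by 3.2 kcal/mol.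

Now the two levels with other basis sets. Here, going from B3LYP-D3(BJ)/def2-SVP to M06-2X/6-31G(d)//B3LYP-D3(BJ)/def2-SVP, in electronic energy in the gas phase, raises the barrier, counted from the reactant at its lowest located minimum, by 6.3 kcal/mol. Then we write down the remaining one: going from B3LYP-D3(BJ)/def2-SVP to ωB97X-D/6-311+G(d,p)//B3LYP-D3(BJ)/def2-SVP, in electronic energy in the gas phase, raises the barrier, counted from the reactant at its lowest located minimum, by 4.4 kcal/mol.

Now the barriers themselves, in the same order. The saddle point carries a barrier of 24.3 kcal/mol in electronic energy above the reactant at its lowest located minimum at B3LYP-D3(BJ)/def2-SVP in the gas phase. Next on the board stands a barrier of 25.9 kcal/mol in electronic energy above the reactant at its lowest located minimum at B3LYP/def2-SVP//B3LYP-D3(BJ)/def2-SVP in the gas phase. Then comes a barrier of 27.5 kcal/mol in electronic energy above the reactant at its lowest located minimum at PBE0-D3(BJ)/def2-SVP//B3LYP-D3(BJ)/def2-SVP in the gas phase. We add a barrier of 30.6 kcal/mol in electronic energy above the reactant at its lowest located minimum at M06-2X/6-31G(d)//B3LYP-D3(BJ)/def2-SVP in the gas phase. The row closes with a barrier of 28.7 kcal/mol in electronic energy above the reactant at its lowest located minimum at ωB97X-D/6-311+G(d,p)//B3LYP-D3(BJ)/def2-SVP in the gas phase.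

What about the two ends of the path? The calculation gives a reaction energy that comes to -34.5 kcal/mol in electronic energy between the reactant and the product, each at its lowest located minimum at B3LYP-D3(BJ)/def2-SVP in the gas phase. Next on the board stands a reaction energy that comes to -34.5 kcal/mol in electronic energy between the reactant and the product, each at its lowest located minimum at B3LYP/def2-SVP//B3LYP-D3(BJ)/def2-SVP in the gas phase. Then comes a reaction energy that comes to -36.2 kcal/mol in electronic energy between the reactant and the product, each at its lowest located minimum at PBE0-D3(BJ)/def2-SVP//B3LYP-D3(BJ)/def2-SVP in the gas phase. We add a reaction energy that comes to -34.4 kcal/mol in electronic energy between the reactant and the product, each at its lowest located minimum at M06-2X/6-31G(d)//B3LYP-D3(BJ)/def2-SVP in the gas phase. The row closes with a reaction energy that comes to -37.8 kcal/mol in electronic energy between the reactant and the product, each at its lowest located minimum at ωB97X-D/6-311+G(d,p)//B3LYP-D3(BJ)/def2-SVP in the gas phase.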